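`C[N+:9](C)([O-:8])[CH2:3][CH2:1]CCl>>C[N:9](C)[OH:8].ClC[CH:1]=[CH2:3]`

`C=C[CH2:1][CH2:3][N+:9](C)(C)[O-:8]>>C=C[CH:1]=[CH2:3].C[N:9](C)[OH:8]`

Read from left to right, both reactions drawn here are of one class: each is a Cope elimination.

The single change between the two structures is one substituent of the group on N9: a chloromethyl group in the 3-chloropropyl member, a vinyl group in the but-3-enyl member. Each reactant is an amine oxide, with a positive formal charge on N9 and a negative one on O8. N9 bears two methyl groups, O8 and a chain that runs through C3 to C1. In both reactions, O8 takes H1 from C1 in one step: the H1-O8 bond forms, while the H1-C1 and C3-N9 bonds break. C1-C3 rises to a double bond. The changed substituent sits directly on C1, a reacting atom that loses its bond to H1. Both reactions give dimethylhydroxylamine; the second product is allyl chloride from the 3-chloropropyl member and butadiene from the but-3-enyl member.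

No structure is optimised anew for the other kind of energy: geometries and harmonic frequencies are those of B3LYP-D3(BJ)/def2-SVP; every barrier below is computed at B3LYP-D3(BJ)/def2-SVP in the gas phase; the zero of both barriers is the reactant at its lowest located minimum; gaps of 1.0 kcal/mol or less are left uncalled; for the free energies every molecule counts as an ideal gas at 1 atm and 298.15 K.

In electronic energy the calculation gives 19.0 kcal/mol for the 3-chloropropyl member and 16.0 kcal/mol for the but-3-enyl member; between the two lies a gap of 3.0 kcal/mol, the but-3-enyl member being the lower.

The 3-chloropropyl member's barrier stands at 13.4 kcal/mol and the but-3-enyl member's at 11.9 kcal/mol in free energy; the gap is 1.5 kcal/mol, and the lower barrier is the but-3-enyl member's.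

Going from electronic energy to free energy, the barrier of the 3-chloropropyl member moves by -5.6 kcal/mol, that of the but-3-enyl member by -4.1 kcal/mol; the gap between the two, counted as the but-3-enyl member's barrier less the 3-chloropropyl member's, changes from -3.0 kcal/mol to -1.5 kcal/mol, by 1.5 kcal/mol.

For the 65 pairs counted in this class, which 82 reactions make up, by size, the median move is 4.5 kcal/mol for a barrier and 0.9 kcal/mol for a gap, and eight gaps of ten move by 1.5 kcal/mol or less; of the 57 pairs whose gap is called in electronic energy, the order in free energy is the same in 46, the reverse in none and too close to call in 11; the class's count takes in this pair too.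

When a further pair of the class is taken up, the estimate of the gap in free energy is the gap in electronic energy, to within 1.5 kcal/mol in eight cases of ten; a barrier by itself moves by 4.5 kcal/mol in the median, at least twice as far as a gap (0.9 kcal/mol); these numbers are on the change of the kind of energy alone, not on how true the harmonic treatment is.

Here the gap moves by 1.5 kcal/mol, which is within the allowance of 1.5 kcal/mol; the order of the two holds, with the but-3-enyl member the lower in electronic energy as in free energy.

How often such an estimate holds was counted on some computed cases of the class; for further cases it may hold less often.

Outside that comparison, on the same geometries, the more reliable ωB97M-V/def2-TZVP gives electronic barriers of 25.3 kcal/mol for the 3-chloropropyl member and 24.1 kcal/mol for the but-3-enyl member. In free energy, by the same corrections as above, they become 19.7 kcal/mol for the 3-chloropropyl member and 20.0 kcal/mol for the but-3-enyl member, so there the two barriers are too close to rank.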